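On seeing `COC(=O)[C:5]1=[C:2](C2CCC2)[O:3][C:8](=[O:7])[C:6]1=[O:1]>>COC(=O)[C:5]([C:2](C1CCC1)=[O:3])=[C:6]=[O:1].[C-:8]#[O+:7]`, the forecaster thought that the ring carbonyl carbon C8 should part from both of its ring neighbours and leave with O7.

As drawn, from left to right, this step is a loss of carbon monoxide from a furan-2,3-dione to an alpha-oxoketene.

What can be read from the drawing alone? The ring of the reactant has five atoms: C5, C2, O3, C8 and C6. C8 carries O7 and C6 carries O1. The ester group sits on C5 and the cyclobutyl group sits on C2. Two bonds break, O3-C8 and C8-C6. In the same step O3-C2 rises to a double bond, C6-C5 rises to a double bond, C8-O7 rises to a triple bond and C5-C2 drops to a single bond. The drawing settles which atoms move, and the forecast goes on from there.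

How high should the climb be? The forecaster reasoned that this loss should be a thermal process under ordinary conditions. The forecaster inferred a single value for the barrier from that.

How would the two breaking bonds stretch? The forecaster expected C8-C6 to be the weaker bond between two carbonyl carbons. The ester group on C5 should ease that stretch. The forecaster argued that O3-C8 should keep some support from the oxygen lone pairs. It expected that bond to stay shorter than C8-C6 at the saddle point.

Where would the saddle point sit along the way? The forecaster reasoned that carbon monoxide should be a very stable fragment to release. It pictured the transition state as central.

The calculation takes up the height of the climb. Barriers are counted from the reactant at its lowest located minimum; unless something else is named they are given in electronic energy, in the gas phase, at ωB97X-D/def2-TZVP//B3LYP-D3(BJ)/def2-SVP. For this step it arrives at a barrier in electronic energy above the reactant at its lowest located minimum at ωB97X-D/def2-TZVP//B3LYP-D3(BJ)/def2-SVP in the gas phase that comes to 30.6 kcal/mol. The blind forecast of 31.0 kcal/mol for the barrier in electronic energy above the reactant at its lowest located minimum at ωB97X-D/def2-TZVP//B3LYP-D3(BJ)/def2-SVP in the gas phase came out 0.4 kcal/mol too high, which counts as a hit. The two ends of the step are joined by a 14.4 kcal/mol reaction energy in electronic energy between the separate, relaxed molecules of the two sides at ωB97X-D/def2-TZVP//B3LYP-D3(BJ)/def2-SVP in the gas phase.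

How long are the two breaking bonds? For the carbon-oxygen bond the optimised structures have an O3-C8 distance of 1.40 Å at the reactant end of the path and an O3-C8 distance of 2.09 Å at the transition state. The forecast of 1.78 Å for O3-C8 came out 0.31 Å too short. For the carbon-carbon bond they have a C8-C6 distance of 1.56 Å at the reactant end of the path and a C8-C6 distance of 2.16 Å at the transition state. The forecast of 2.05 Å for C8-C6 came out 0.11 Å too short, which counts as a hit.

What do the charges and bond orders add to these lengths? Bond orders are Wiberg bond orders in the IAO basis and charges are IAO charges, at B3LYP-D3(BJ)/def2-SVP. The leaving carbon has C8 with a charge of 0.47 e at the reactant end of the path and C8 with a charge of 0.25 e at the transition state. Its carbon neighbour has C6 with a charge of 0.30 e at the reactant end of the path and C6 with a charge of 0.46 e at the transition state. Its oxygen neighbour has O3 with a charge of -0.31 e at the reactant end of the path and O3 with a charge of -0.39 e at the transition state.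

The two breaking bonds come with a bond order of 0.23 for O3-C8 and a bond order of 0.30 for C8-C6. The ring bonds that stay show a bond order of 1.65 for O3-C2, a bond order of 1.38 for C6-C5 and a bond order of 1.11 for C5-C2. The two carbon-oxygen links outside the ring show a bond order of 2.40 for C8-O7 and a bond order of 2.03 for C6-O1.

How far along the way is the saddle point, then? Along the path the bonds change in one stage. O3-C8 has covered 77% of the way to its product bond order at the transition state, and C8-C6 has covered 65% of the way to its product bond order. The two breaking bonds have made 71% of their change in bond order on average, with a synchronicity of 0.92 at the transition state. The blind forecast that the transition state would be central does not hold: the saddle point is late.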